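`CC(C)[C:1]1=[C:5](C)[C@@H:3]2CC[C@H:6]1[C:2]2=[O:7]`

Take the drawing and read it with me. C1 carries an isopropyl group, C5 carries a methyl group, and a double bond joins these two carbons. Next to C5 stands C3, next to C1 stands C6, and each of these two holds one hydrogen. Both are also bound to C2, the carbonyl carbon, whose oxygen is O7. So you are looking at a bicycle with three bridges between C3 and C6: C2 alone, two methylene carbons, and the pair C5 and C1. Here is the step as drawn: `CC(C)[C:1]1=[C:5](C)[C@@H:3]2CC[C@H:6]1[C:2]2=[O:7]>>CC(C)[C:1]1=[CH:6]CC[CH:3]=[C:5]1C.[C-:2]#[O+:7]`.

The step drawn here, read from left to right, is a cheletropic loss of carbon monoxide from a cyclic ketone to a diene.

Which bonds does the drawing make you change? C6-C2 and C3-C2 break, and C2 leaves with O7 as carbon monoxide. C6-C1 rises to a double bond, C5-C3 rises to a double bond, and C1-C5 drops to a single bond. C2-O7 is drawn as a triple bond on the right-hand side. The two methylene carbons, the isopropyl group and the methyl group stay where they were, so what remains is a six-membered ring with two double bonds.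

What would you say from the structures alone? Take a forecaster working blind. The forecaster reasoned that the two breaking bonds would couple with the ring double bond in one cyclic array of electrons. It expected carbon monoxide to leave along the axis of the bridge. The forecaster concluded that the path should run through a single transition state in one stage. It argued that a conjugated diene and free carbon monoxide should make a large driving force. With so large a driving force the transition state should come early, with both breaking bonds stretched only a little. The forecaster expected a low barrier for an allowed step of this kind.

And the two ends of the ring? The forecaster judged the isopropyl group on C1 to be a somewhat better donor than the methyl group on C5. It reasoned that this group should stabilize developing allylic character when C6-C2 weakens, which is probably mistaken, since C1 is the middle carbon of that allyl unit, where a donor helps little. From its premise the forecaster expected C6-C2 to run slightly ahead of C3-C2 within that one stage. Keep that picture in your head while we turn to the numbers.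

Now walk the path with me, from the ketone toward the diene and carbon monoxide. For the energies, unless something else is named, an energy here is an electronic energy at B3LYP-D3(BJ)/def2-SVP in the gas phase, and a barrier is counted from the minimum at the reactant end of the path. For the bonds, by bond order is meant the Wiberg bond order in the IAO basis. Fix your eye on the two bonds to C2, and read their lengths and bond orders side by side. Take a point on the climb. 24% into the stretch of the path in which the bonds change, the electronic energy at B3LYP-D3(BJ)/def2-SVP in the gas phase stands at 26.1 kcal/mol above the minimum at the reactant end of the path; C6-C2 is 1.83 Å long (bond order 0.71), C3-C2 is 1.84 Å long (0.70).

Now go up to the top of the path. Where is the summit? The transition state lies at 48% of the stretch of the path in which the bonds change. How high does it stand? The climb comes out as a 36.8 kcal/mol barrier in electronic energy above the minimum at the reactant end of the path at B3LYP-D3(BJ)/def2-SVP in the gas phase. Beside it stands a 40.5 kcal/mol barrier in electronic energy above the minimum at the reactant end of the path at ωB97M-V/def2-TZVP//B3LYP-D3(BJ)/def2-SVP in the gas phase. For the height of the summit, the blind forecast of 18.0 kcal/mol for the barrier in electronic energy above the minimum at the reactant end of the path at B3LYP-D3(BJ)/def2-SVP in the gas phase lies 18.8 kcal/mol under the calculated value. As to the place of the saddle point, the blind forecast that the transition state would be early does not hold: judged by how far the bond changes have come, the transition state is central.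

Which of the two bonds to C2 goes sooner? Each bond has its own midpoint on the path, and you can compare the two. C6-C2 is half changed at 44% of the stretch of the path in which the bonds change, and C3-C2 is half changed at 43% of that stretch. What about the summit itself? C3-C2 and C6-C2 are about equally far along at the transition state. For the sequence of the two bonds, the blind forecast that C6-C2 would change before C3-C2 along the path does not hold: along the path C3-C2 and C6-C2 change together. The forecast that the path would run in one stage holds: along the path the bonds change in one stage.

Past the summit, the same two bonds are worth a second look. 77% into the stretch of the path in which the bonds change, the electronic energy at B3LYP-D3(BJ)/def2-SVP in the gas phase stands at 28.8 kcal/mol above the minimum at the reactant end of the path; C6-C2 is 2.40 Å long (bond order 0.13), C3-C2 is 2.41 Å long (0.13). At 77% of that stretch the path is not yet at its end: the energy there lies 18.0 kcal/mol above the minimum at the product end of the path. The calculation gives a reaction energy of 10.8 kcal/mol in electronic energy between the minima at the two ends of the path at B3LYP-D3(BJ)/def2-SVP in the gas phase. In electronic energy at this level, the blind forecast of a large driving force does not hold: the step runs uphill.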